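Note to self: structures come first, energies only once the drawing is clear. The reaction as drawn is `COC(=O)C[C:1]#[N+:3][S-:4].COC(=O)[CH:6]=[CH2:8]>>COC(=O)C[C:1]1=[N:3][S:4][C@@H:6](C(=O)OC)[CH2:8]1`.

The first partner, `COC(=O)C[C:1]#[N+:3][S-:4]`, is a nitrile sulfide. Its reacting chain runs C1, N3, S4, with a triple bond between C1 and N3, a formal plus charge on N3 and a formal minus charge on S4. C1 carries a methylene group, and that methylene leads on to a methyl ester, so the ester stands one atom away from C1. S4 is the end of the chain and carries nothing else.

The second partner, `[CH2:8]=[CH:6]C(=O)OC`, is methyl acrylate. C6 carries the ester group directly and one hydrogen, C8 is the methylene end, and a double bond joins the two.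

The product `COC(=O)C[C:1]1=[N:3][S:4][C@@H:6](C(=O)OC)[CH2:8]1` holds a five-membered ring made of C1, N3, S4, C6 and C8. Going round that ring, C1 is bonded to C8, C8 to C6, C6 to S4, S4 to N3, and N3 back to C1. So the drawing fixes the orientation: the methylene end of the alkene goes to carbon, and the ester-bearing carbon goes to sulfur.

Two bonds form in this one step, C1-C8 and S4-C6. C1-N3 goes from triple as drawn to double as drawn, and C6-C8 drops to a single bond. The formal charges on N3 and S4 are gone in the product. C6 keeps its ester and hydrogen and is now a stereocentre next to sulfur. C1 keeps its side chain outside the ring, and C8 sits between C1 and C6 with its two hydrogens. Nothing leaves: every atom of both partners ends up in the product.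

No structure was relaxed in a solvent: each number there rests on single points at the gas-phase geometries and is set against the gas phase; energies are electronic, at B3LYP-D3(BJ)/def2-SVP, the barrier counted from the complex of the two partners; 0.5 kcal/mol or less counts as about the same. The calculation gives a barrier of 9.3 kcal/mol in the gas phase. The conductor-like model raises the barrier by 1.7 kcal/mol in acetonitrile and raises it by 0.9 kcal/mol in toluene. SMD raises the barrier by 1.6 kcal/mol in acetonitrile and raises it by 0.9 kcal/mol in toluene. The conductor-like model and SMD lie within 0.5 kcal/mol of each other in the barrier, for each solvent. Charges are IAO charges. The labelled atoms as drawn are the chain C1, N3, S4 and the alkene carbons C6 and C8; C1-C8 and S4-C6 form at them, C1-N3 goes from triple to double, and C6-C8 drops to a single bond. Signs aside, the labelled atoms bear about as much charge at the transition state as at the reactant end of the path. Take 100 steps computed alike whose labelled atoms bear about as much charge, signs aside, at the transition state: acetonitrile in the conductor-like model lowers the barrier in 51 of them, leaves it about the same in 33 and raises it in 16; this step is among the 16 with the higher barrier; in SMD acetonitrile raises this step's barrier.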